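How far is the barrier of a ring-opening step like this one corrected between two kinds of energy, and what margin do I keep on a further step?

Begin with the ring in which the bonds change, in `[H]/N=[C:6]1\[C-:8](C)[C@@H:3](C)[NH2+:5]1>>[H]/N=[C:6](\[C:8](C)=[CH:3]/C)[NH2:5]`: at the transition state N5, C3, C8 and C6 form a ring of four atoms. The bonds that change in this step: a carbon-nitrogen bond breaks and a carbon-carbon single bond becomes a double bond; the members of its class, steps that start from one molecule, drawn from a public data set and recomputed here, share this pattern. The class takes in which changing bonds share an atom and leaves out all else in a structure; in size the members go up to 10 non-hydrogen atoms.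

Now the molecules themselves. As drawn, the reactant `[H]/N=[C:6]1/[NH2+:5][C@H:3](C)[C-:8]1C` is a four-membered ring of three carbons and one nitrogen. N5 carries two hydrogens and a positive formal charge. C8 carries a methyl group and a negative formal charge, so the molecule is neutral overall. C3 carries one hydrogen and a methyl group and is a stereocentre. C6 is bonded to N5 and C8 and carries, outside the ring, a double bond to a nitrogen with one hydrogen.

In the step N5-C3 breaks, so the ring opens, and C8-C3 rises to a double bond. The product `[H]/N=[C:6]([NH2:5])\[C:8](C)=[CH:3]/C` is an open chain without formal charges: C8 now bears its methyl group and the new double bond to C3, C3 bears a hydrogen and a methyl group, and N5 is a neutral amino group on C6.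

In this class one molecule passes through the saddle point; level, geometries and harmonic frequencies: B3LYP-D3(BJ)/def2-SVP; an ideal gas, 298.15 K, 1 atm; barriers count from the minimum at the reactant end of the path. To reach a free energy of activation the electronic barrier is corrected for zero-point energy, for thermal enthalpy and, through minus the temperature times its change, for entropy. For this step the calculation gives 14.0 kcal/mol in electronic energy and 13.2 kcal/mol in free energy: its correction is -0.8 kcal/mol. Among 74 steps of this class the correction runs from -1.6 kcal/mol to -0.5 kcal/mol in four cases of five, with -1.0 kcal/mol as its median; the step told here lies inside that range. With only the electronic barrier of a further step in hand: take off 1.0 kcal/mol, keep 0.6 kcal/mol as margin; at least four of five counted steps lay inside. For this step the median correction gives 13.0 kcal/mol, the computed barrier 13.2 kcal/mol: a gap of 0.2 kcal/mol, inside the margin.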